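Notes on this one: `C[C:9]#[N+:6][C-:5](F)[CH:2]=[CH2:1]>>C[C:9]1=[N:6][C:5](F)=[CH:2][CH2:1]1`. Reading the drawing, a methyl group sits on C9, and C9 is triply bonded to N6, which carries the formal plus charge. The next atom along the chain is C5, with the formal minus charge. C5 bears a fluorine and a vinyl group made up of C2, with one hydrogen, and C1, the methylene end with two. The reactant is a single open chain with its two opposite charges on neighbouring atoms, N6 and C5. One bond forms here: C9-C1 closes between the nitrile carbon and the methylene end of the vinyl group. In the same step, C2-C1 drops to a single bond and C5-C2 rises to a double bond, while the triple bond at the nitrile carbon becomes a double bond. The product is neutral and has a new ring of five atoms. C1 is now a ring methylene, bonded to C2 and C9.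

This reaction's class has a card (the numbers of one class's reactions, counted together), which rests on 42 reactions of our own computing; each is, as drawn, a 1,5-electrocyclisation of a C-vinyl nitrile ylide; without exception they start from a C-vinyl nitrile ylide with methyl on the nitrile carbon and a second group on the carbanion carbon. All energies here are electronic, at ωB97M-V/def2-TZVP//B3LYP-D3(BJ)/def2-SVP in the gas phase, and a barrier is measured from the minimum at the reactant end of the path. From 7.8 kcal/mol to 9.3 kcal/mol run the middle eight tenths of the card's barriers; the median of all is 8.9 kcal/mol. Tried on its own members, each left out in turn, the median of the others misses the calculated barrier by 0.4 kcal/mol on the mean; 98% of these estimates lie within two kcal/mol. The card's estimate for this reaction, made without it, comes to 8.9 kcal/mol. Calculated, this reaction's barrier is 7.7 kcal/mol. This barrier lies at the lower edge of the span in which eight of ten of the card's barriers lie, within 0.1 kcal/mol of that end. 1.2 kcal/mol too high: so the estimate came out, a miss larger than the card's mean error of 0.4 kcal/mol. At the saddle point, C9-C1 measures 2.41 Å to 2.47 Å in eight of ten of the card's reactions, 2.43 Å by the card's estimate and 2.48 Å in the calculation.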